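Methyl member: `C[N:8]=[N+:3]=[N-:4].Fc1ccccc1[C:6]#[CH:9]>>C[n:8]1[n:3][n:4][c:6](-c2ccccc2F)[cH:9]1`. Methoxymethyl member: `COC[N:8]=[N+:3]=[N-:4].Fc1ccccc1[C:6]#[CH:9]>>COC[n:8]1[n:3][n:4][c:6](-c2ccccc2F)[cH:9]1`.

One class holds both reactions shown: taken from left to right as drawn, either one is a 1,3-dipolar cycloaddition of an azide to an alkyne.

Same in both reactions: the left-hand side holds two separate molecules, an azide and the alkyne `Fc1ccccc1[C:6]#[CH:9]`. In the alkyne, C6 carries the fluorophenyl ring and C9 carries a hydrogen. The azide is the three-nitrogen chain N8, N3, N4, with the formal positive charge on N3 and the formal negative charge on N4. The right-hand side holds one molecule in each member, a triazole whose five-membered ring runs N8, N3, N4, C6, C9 and back to N8.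

Two new bonds stand on the right-hand side: N8-C9 and N4-C6. They tie the two end atoms of the azide chain to the two alkyne carbons. The triple bond between C6 and C9 is gone, and those two atoms are neighbours in the ring. The double bond N8-N3 of the azide chain is gone as well, and N8 and N3 are ring neighbours too.

The one changed group sits on N8: a methyl group in the methyl member, a methoxymethyl group in the methoxymethyl member. N8 is one end of the new bond N8-C9. The group therefore stands directly on an atom whose bonds change, at the end of the azide chain on the left-hand side and on a ring nitrogen on the right-hand side. In the methoxymethyl member, a methylene carbon is the atom attached to N8, and the oxygen, bonded to that methylene, stands two bonds from N8.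

Which member has the lower, that is the more negative, reaction energy is said only for differences above 1.0 kcal/mol; a reaction energy is, for both members, the difference between the separate, relaxed molecules of the two sides, left-hand side subtracted from right-hand side; what is compared throughout is the electronic reaction energy at B3LYP-D3(BJ)/def2-SVP; structures are not part of the comparison: reactants and products are the gas-phase ones in both media.

For the reaction energy in the gas phase the calculation returns -78.3 kcal/mol for the methyl member and -77.5 kcal/mol for the methoxymethyl member: a difference of 0.8 kcal/mol, too close to call.

In a conductor-like polarizable continuum model of toluene, -78.5 kcal/mol is computed as the reaction energy of the methyl member, -77.4 kcal/mol as that of the methoxymethyl member: the methyl member is lower in reaction energy by 1.1 kcal/mol.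

The difference, the methoxymethyl member's reaction energy less the methyl member's, is what a formal exchange would cost or give: the methoxymethyl member's reaction forwards together with the methyl member's backwards.

As the medium changes, the methyl member's reaction energy shifts by -0.2 kcal/mol, the methoxymethyl member's by +0.1 kcal/mol; with its sign, the difference is +0.8 kcal/mol before and +1.1 kcal/mol after the change, 0.3 kcal/mol apart.

In this class, where 420 pairs of 327 reactions are counted, the median shift of a reaction energy is 0.6 kcal/mol in size, the median change of a difference 0.2 kcal/mol; eight in ten differences change by 0.6 kcal/mol or less; a lower member is named in the gas phase in 264 pairs; in the conductor-like model of toluene that member stays lower in 237, gives way in none, and the call is too close in 27; this pair is one of the pairs counted for the class.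

In the case of one more pair from this class, take the difference in the conductor-like model of toluene to be its value in the gas phase: within 0.6 kcal/mol of that value eight times out of ten; the lower member stays the lower in 237 of 264 pairs that can be ranked; for a single reaction energy the median shift is 0.6 kcal/mol: at least twice a difference's 0.2 kcal/mol; the counts compare one setting with the other and give no verdict on the continuum model.

The rule, applied to this pair, misses by 0.3 kcal/mol, within the 0.6 kcal/mol allowed; and a ranking is possible in the conductor-like model of toluene (the methyl member lower) but not in the gas phase.

How often such an estimate holds was counted on some computed cases of the class; for further cases it may hold less often.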